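The question: which bonds change in the step `COC(OC)[C@H:2]1[CH:1]=[N:4][CH2:5]1>>COC(OC)/[CH:2]=[CH:1]/[N:4]=[CH2:5]`, and how high is its barrier?

One bond has to break, C2-C5, and no bond has to form between atoms that were apart. Three further bonds change order: C2-C1 rises to a double bond, N4-C5 rises to a double bond and C1-N4 drops to a single bond. All four changing bonds lie in the ring of the reactant, so the step is a ring opening.

The reactant is a four-membered ring of three carbons and one nitrogen. Its one double bond joins C1 and N4, and C5 is a methylene carbon bonded to N4 and C2. C2 carries one hydrogen and the dimethoxymethyl group, and it is the one stereocentre as drawn; C1 carries one hydrogen and N4 none.

The electron count of the drawn structures closes with two pairs. The pair of C2-C5 ends up as the second bond between C2 and C1, and the second pair between C1 and N4 ends up as the second bond between N4 and C5. C5 is then a methylene end. C2 then has three neighbours, so the product carries no stereocentre.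

The product is an open chain with the atoms in the sequence C2, C1, N4, C5, with a double bond at each end and a single bond in the middle. The dimethoxymethyl group on C2 and N4 on C1 stand on opposite sides of the carbon-carbon double bond as drawn. Neither methoxy group takes part: none of its bonds stands among those that change.

How high is the saddle point between these two structures?

No structure was relaxed in a solvent: each number there rests on single points at the gas-phase geometries and is set against the gas phase; energies are electronic, at B3LYP-D3(BJ)/def2-SVP, the barrier counted from the minimum at the reactant end of the path; 0.5 kcal/mol or less counts as about the same. The path in question joins the ring `COC(OC)[C@H:2]1[CH:1]=[N:4][CH2:5]1` to the open chain `[CH2:5]=[N:4]/[CH:1]=[CH:2]/C(OC)OC`. In the calculation the ring opening has a barrier of 33.3 kcal/mol in the gas phase. The conductor-like model raises the barrier by 0.9 kcal/mol in acetonitrile and raises it by 0.5 kcal/mol in toluene: the second counts as about the same as in the gas phase. C2 carries the dimethoxymethyl group at both ends of that path. SMD raises the barrier by 1.7 kcal/mol in acetonitrile and raises it by 1.0 kcal/mol in toluene. The two continuum models part most for acetonitrile: SMD gives a barrier 0.8 kcal/mol higher than the conductor-like model. Charges are IAO charges. The labelled atoms are C1, C2, N4 and C5, the ring atoms of the reactant as drawn: C2-C5 breaks, C2-C1 rises to a double bond, N4-C5 rises to a double bond and C1-N4 drops to a single bond. Signs aside, the labelled atoms bear about as much charge at the transition state as at the reactant end of the path. Take 100 steps computed alike whose labelled atoms bear about as much charge, signs aside, at the transition state: acetonitrile in the conductor-like model lowers the barrier in 51 of them, leaves it about the same in 33 and raises it in 16; this step is among the 16 with the higher barrier; in SMD acetonitrile raises this step's barrier.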